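`O=[C:11]1[O:8][C@H:3]2[CH:9]=[CH:4][C@:10]1(F)[CH:6]=[C:5]2c1cccs1>>O=[C:11]=[O:8].F[c:10]1[cH:4][cH:9][cH:3][c:5](-c2cccs2)[cH:6]1`

`O=[C:11]1[O:8][C@@H:3]2[CH:9]=[CH:4][C@@:10]1(F)[CH:6]=[CH:5]2>>O=[C:11]=[O:8].F[c:10]1[cH:4][cH:9][cH:3][cH:5][cH:6]1`

The pair shown is made of two reactions of a single class: from left to right as drawn, a retro-Diels-Alder loss of carbon dioxide from the bicyclic adduct of a 2-pyrone and an alkyne each time.

Same in both: one bicyclic lactone on the left-hand side; on the right-hand side, carbon dioxide and a fluorinated benzene ring. In the lactone, bridgeheads C3 and C10 are joined by three bridges: O8 and C11 in the lactone bridge, C9 and C4 in one alkene bridge, C5 and C6 in the other. C10 carries the fluorine.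

Two bonds break, C10-C11 and C3-O8, and no new pair of atoms is joined. O8-C11 rises to a double bond, so C11 and O8 belong to the carbon dioxide on the right. The six carbons C10, C4, C9, C3, C5 and C6 make up the benzene ring. C10-C4, C10-C6, C9-C3 and C3-C5, drawn single on the left, gain double-bond character as ring bonds. C4-C9 and C6-C5, drawn double on the left, become ring bonds of that same benzene.

The one change between the members is the group on C5: a thiophene ring, bonded through the ring carbon next to its sulfur, in the 2-thienyl member, a hydrogen atom in the hydrogen member. On the left-hand side, C5 is an alkene carbon bonded to C3, which puts the group next to one end of the breaking C3-O8 bond. C5 is also two bonds from C10, by way of C6. On the right-hand side, the group stands on the benzene ring between C3 and C6, meta to the fluorine on C10.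

The structures of reactants and products were optimised once, in the gas phase, and both media use them; the reaction energies compared are electronic ones, from the single level B3LYP-D3(BJ)/def2-SVP; lower means further towards the negative; at 1.0 kcal/mol or less apart, two reaction energies are too close to call; right-hand side less left-hand side, taken between the separate, relaxed molecules of the two sides: that is either member's reaction energy.

In the gas phase the reaction energy of the 2-thienyl member is -50.5 kcal/mol and that of the hydrogen member -53.5 kcal/mol; the two differ by 3.0 kcal/mol, with the hydrogen member the lower.

The reaction energies in a conductor-like polarizable continuum model of toluene are -48.7 kcal/mol (the 2-thienyl member) and -51.6 kcal/mol (the hydrogen member); the difference comes to 2.9 kcal/mol, and the lower value belongs to the hydrogen member.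

The difference, the hydrogen member's reaction energy less the 2-thienyl member's, is itself a reaction energy: that of a formal exchange, the hydrogen member's reaction run forwards and the 2-thienyl member's run backwards.

The 2-thienyl member's reaction energy shifts by +1.8 kcal/mol between the gas phase and the conductor-like model of toluene; the hydrogen member's shifts by +1.9 kcal/mol; with its sign, the difference is -3.0 kcal/mol before and -2.9 kcal/mol after the change, 0.1 kcal/mol apart.

For 326 pairs from 245 reactions of the class, 0.1 kcal/mol is the median size of a difference's change, 1.6 kcal/mol that of a reaction energy's shift; in eight pairs out of ten the change is 0.3 kcal/mol or less; a lower member is named in the gas phase in 247 pairs; in the conductor-like model of toluene that member stays lower in 239, gives way in none, and the call is too close in 8; this pair is part of that count.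

For one more pair from the class, no correction is applied: the difference in the gas phase is taken over in the conductor-like model of toluene, and eight times out of ten that misses by 0.3 kcal/mol or less; in 239 of the 247 ranked pairs the lower member stays the same; single reaction energies are shifted at least twice as much, 1.6 kcal/mol against 0.1 kcal/mol in the median; the accuracy of the continuum model is not what these counts test.

This pair's own difference changes by 0.1 kcal/mol between the two settings, within the rule's 0.3 kcal/mol; in the gas phase as in the conductor-like model of toluene, the lower reaction energy belongs to the hydrogen member.

How often such an estimate holds was counted on some computed cases of the class; for further cases it may hold less often.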